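`CC(C)(C)[C@H:1]1[CH2:2][CH2:6][C:9]1=O`

On this cyclobutanone a tert-butyl group and one hydrogen sit on C1, the stereocentre as drawn and the ring neighbour of the carbonyl carbon C9, while C2 and C6 are unsubstituted methylene carbons: `CC(C)(C)[C@H:1]1[CH2:2][CH2:6][C:9]1=O>>CC(C)(C)[CH:1]=[CH2:2].O=[C:9]=[CH2:6]`. The step drawn here, read from left to right, is a [2+2] cycloreversion of a cyclobutanone to a ketene and an alkene. The ring runs C1, C2, C6, C9, with C2 across from C9. Two bonds break, and they lie across the ring from each other: C6-C2 between the two methylene carbons, and C1-C9 between the substituted carbon and the carbonyl carbon. C6-C9 rises to a double bond, and C9 now bears double bonds to both oxygen and C6. C2-C1 rises to a double bond, and the new alkene carries the tert-butyl group on C1 and has C2 as its methylene end. The geometries come from B3LYP-D3(BJ)/def2-SVP; the barriers, electronic energies in the gas phase, count from the reactant at its lowest located minimum. 53.7 kcal/mol at B3LYP-D3(BJ)/def2-SVP, 50.3 kcal/mol at B3LYP-D3(BJ)/def2-TZVP: this step's barrier moves by -3.4 kcal/mol between the two. For that change the class's median is -3.5 kcal/mol over 44 steps computed alike; eight of ten lie between -4.3 kcal/mol and -3.1 kcal/mol; this step lies inside that span. For a next step of this class computed alike, add the class's median to its barrier at B3LYP-D3(BJ)/def2-SVP and allow 0.8 kcal/mol either way for the barrier at B3LYP-D3(BJ)/def2-TZVP: eight of ten or more of the counted steps lay inside. This step's own barriers, 53.7 kcal/mol at B3LYP-D3(BJ)/def2-SVP and 50.3 kcal/mol at B3LYP-D3(BJ)/def2-TZVP, differ by 3.4 kcal/mol; adding the median gives 50.2 kcal/mol and leaves 0.1 kcal/mol: within the allowance. This step is one of the 44 steps counted.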